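`CC(C)(C)[N:9](C)[O:2][CH:4](C)O`

The bond to be made is C4-N9 and the bond to be broken is C4-O2 in the reaction `CC(C)(C)[N:9](C)[O:2][CH:4](C)O>>CC(C)(C)[N+:9](C)([O-:2])[CH:4](C)O`. The bonds that change in this step: a carbon-nitrogen bond forms and a carbon-oxygen bond breaks; the members of its class, steps that start from one molecule, drawn from two public data sets and recomputed here, share this pattern. For the class it counts which bonds change and which of them share an atom, nothing else in the molecule; no member has more than 10 non-hydrogen atoms.

The reactant is a neutral, open-chain molecule, a substituted hydroxylamine. Its reacting atoms lie in a row, with the carbon C4 bonded to O2 and O2 bonded to N9, and C4 and N9 share no bond in the drawing. C4 is a saturated carbon that bears a hydrogen, a methyl group and a hydroxyl group besides O2, which gives it four different substituents and two oxygen neighbours. N9 is a neutral, three-coordinate nitrogen, and beyond O2 it bears a methyl group and a tert-butyl group. The change amounts to a shift of C4 across the nitrogen-oxygen bond, from the oxygen end to the nitrogen end, within one molecule and with no second reactant. In the product, C4-N9 is the new bond. N9 now bears four different groups, namely C4, O2, the methyl group and the tert-butyl group, and it carries a formal positive charge. O2 now has N9 as its one neighbour and carries a formal negative charge, which makes the drawn product an amine oxide with its two charges on adjacent atoms. C4 now bears a nitrogen and an oxygen.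

Gas phase, electronic energies, barriers from the minimum at the reactant end of the path; the geometries come from B3LYP-D3(BJ)/def2-SVP. 73.5 kcal/mol at M06-2X/def2-TZVP, 71.1 kcal/mol at ωB97M-V/def2-TZVP: this step's barrier moves by -2.4 kcal/mol between the two. That move has a median of -2.3 kcal/mol in its class (120 steps computed alike) and runs from -3.1 kcal/mol to -0.2 kcal/mol in eight of ten: this step lies inside that span. What carries over to a next step computed alike is the barrier at M06-2X/def2-TZVP plus the class's median, with an allowance of 2.1 kcal/mol, as an estimate of the barrier at ωB97M-V/def2-TZVP: in the class itself that held for eight of ten or more of the steps. This step's own barriers, 73.5 kcal/mol at M06-2X/def2-TZVP and 71.1 kcal/mol at ωB97M-V/def2-TZVP, differ by 2.4 kcal/mol; with the median added the sum reads 71.2 kcal/mol and misses by 0.1 kcal/mol: within the allowance. This step belongs to the 120 steps counted.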